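`C[O:5][NH:8][C:7](C)(N)[CH2:2]C`

Note to self on this rearrangement. In the reactant, C7 carries four groups: a methyl group, a free amino group, an ethyl group attached through C2, and N8. N8 holds one hydrogen and the methoxy oxygen O5, and O5 in turn carries a methyl group. The reaction as drawn: `C[O:5][NH:8][C:7](C)(N)[CH2:2]C>>C[O:5][C:7](C)(N)[NH:8][CH2:2]C`. So C2-N8 and C7-O5 form, while C7-C2 and N8-O5 break, and the reacting atoms make a ring of four atoms at the transition state. On the product side, C7 keeps its methyl and amino groups and now bears O5. N8 keeps its hydrogen and now bears the ethyl group through C2.

The forecaster reasoned that N8-O5 was weak and polar, and that the electrons of C7-C2 would then push the ethyl group onto N8. The forecaster expected the positive charge left at C7 to be stabilised by the amino group. Cleavage of C7-C2 and N8-O5 with closure of C2-N8 should come first. Only then should O5 swing over to C7 and close C7-O5. The path should run in two stages through one transition state. The forecaster judged that this transition state would be central. The forecaster reasoned that breaking a carbon-carbon bond while cleaving a nitrogen-oxygen bond would be demanding.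

For the path: energies are given in electronic energy at B3LYP-D3(BJ)/def2-SVP in the gas phase, unless something else is named, and a barrier is counted from the minimum at the reactant end of the path. The bond orders are of Wiberg's kind, in the IAO basis.

C7-C2 and N8-O5 are the bonds to watch: 2% into the stretch of the path in which the bonds change, the electronic energy at B3LYP-D3(BJ)/def2-SVP in the gas phase stands at 27.8 kcal/mol above the minimum at the reactant end of the path; C2-N8 is 2.42 Å long (bond order 0.03), C7-O5 is 2.49 Å long (0.02), C7-C2 is 1.84 Å long (0.83), N8-O5 is 1.58 Å long (0.89).

Where does the transition state lie? The transition state lies at 35% of the stretch of the path in which the bonds change. The blind forecast that the transition state would be central holds: the four forming and breaking bonds have made 45% of their change in bond order at the transition state, on average: by that measure (under 40% early, over 60% late) it is central; where it lies on the way, in per cent of the stretch, is another measure.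

How high is the transition state? The climb comes out as a barrier in electronic energy above the minimum at the reactant end of the path at ωB97M-V/def2-TZVP//B3LYP-D3(BJ)/def2-SVP in the gas phase that comes to 76.2 kcal/mol. Beside it stands a barrier in electronic energy above the minimum at the reactant end of the path at B3LYP-D3(BJ)/def2-SVP in the gas phase that comes to 66.2 kcal/mol. The blind forecast of 48.0 kcal/mol for the barrier in electronic energy above the minimum at the reactant end of the path at B3LYP-D3(BJ)/def2-SVP in the gas phase came out 18.2 kcal/mol too low.

Do C7-C2 and C7-O5 change together or one after the other? C7-C2 reaches half of its change at 24% of the stretch of the path in which the bonds change, and C7-O5 reaches half of its change at 71% of that stretch. The blind forecast that C7-C2 would change before C7-O5 along the path holds: along the path C7-C2 changes before C7-O5. Now the two forming bonds, C2-N8 and C7-O5: C2-N8 is further along than C7-O5 at the transition state. As for the shape of the path, the blind forecast that the path would run in two stages does not hold: the path runs in one stage.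

C2-N8 and C7-O5 are the bonds to read at the next point: 49% into the stretch of the path in which the bonds change, the electronic energy at B3LYP-D3(BJ)/def2-SVP in the gas phase stands at 55.2 kcal/mol above the minimum at the reactant end of the path; C2-N8 is 1.91 Å long (bond order 0.66), C7-O5 is 2.35 Å long (0.20), C7-C2 is 2.31 Å long (0.07), N8-O5 is 2.22 Å long (0.09). The point at 49% of that stretch is not the path's end: its energy stands 86.6 kcal/mol above the minimum at the product end of the path. The calculation gives the step a reaction energy in electronic energy between the minima at the two ends of the path at B3LYP-D3(BJ)/def2-SVP in the gas phase that comes to -31.4 kcal/mol.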